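`C[Si](C)(C)CC[C@@:8]1([O:4]C)[N:2]=[N:1]1`

Start at C8, the ring carbon of `C[Si](C)(C)CC[C@@:8]1([O:4]C)[N:2]=[N:1]1`. It carries four bonds and no hydrogen: two to the ring nitrogens N1 and N2, one to O4 of a methoxy group, and one to a chain that ends in a trimethylsilyl group. Two methylene groups lie between C8 and the silicon. C8, N1 and N2 make up a three-membered ring, and N1 and N2 are joined to each other by a double bond. Each ring nitrogen has two neighbours, C8 and the other nitrogen, and the molecule is drawn with no formal charges. The whole step as drawn: `C[Si](C)(C)CC[C@@:8]1([O:4]C)[N:2]=[N:1]1>>C[Si](C)(C)CC[C:8][O:4]C.[N:2]#[N:1]`. As drawn, from left to right, this step is a loss of dinitrogen from a diazirine to a carbene.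

Two bonds break here, C8-N2 and C8-N1, and the ring is gone with them. One molecule goes in and two come out. N1 and N2 leave as one unit, the dinitrogen `[N:2]#[N:1]`, and the N2-N1 link, drawn double in the ring, is drawn triple in that molecule. The O4-C8 bond is drawn single on both sides of the arrow. The methyl group on O4, the two methylene groups, the silicon and its three methyl groups stand on neither list of breaking bonds and are drawn the same on both sides. What is new in `C[O:4][C:8]CC[Si](C)(C)C` is C8 itself: it now bears two neighbours, O4 and the chain methylene, and carries no formal charge as drawn.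

Geometries from B3LYP-D3(BJ)/def2-SVP; on them electronic energies in the gas phase, barriers from the reactant at its lowest located minimum. This step's barrier reads 28.6 kcal/mol at B3LYP-D3(BJ)/def2-SVP and 24.1 kcal/mol at B3LYP-D3(BJ)/def2-TZVP, a move by -4.5 kcal/mol. Among the 53 steps of its class computed alike the median move is -4.3 kcal/mol; between -5.3 kcal/mol and -3.4 kcal/mol lie eight of ten: this step lies inside that span. Add the class's median to a barrier at B3LYP-D3(BJ)/def2-SVP: in eight of ten or more of these steps the sum lay within 1.0 kcal/mol of the barrier at B3LYP-D3(BJ)/def2-TZVP; on a next step of the class allow for as much. On this step itself 28.6 kcal/mol with the median added gives 24.3 kcal/mol, 0.2 kcal/mol from the 24.1 kcal/mol at B3LYP-D3(BJ)/def2-TZVP: within that allowance; taken as it is, the barrier at B3LYP-D3(BJ)/def2-SVP misses that at B3LYP-D3(BJ)/def2-TZVP by 4.5 kcal/mol; this step is itself among the 53 steps counted.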